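Look at the reactant `[H]/N=[C:4](\[C:7](N)=N/[H])[CH2:8][O:3]N` and read off what sits on the reacting atoms. C4 is an imine carbon. It carries the methylene carbon C8 on one side and the amidine carbon C7 on the other. C7 bears an amino group and an imine nitrogen of its own. C8 is bonded to O3, and O3 carries an amino group. Now look at the products, `N=[C:4]=[CH2:8]` and `[H]/N=[C:7](\N)[O:3]N`. Which bonds have changed between the two pictures? C7-O3 forms, C7-C4 breaks, C8-O3 breaks, and C8-C4 rises to a double bond. The four reacting atoms make up a ring of four atoms at the transition state.

What would you expect from the structures alone? The forecaster reasoned that a four-centre exchange of sigma bonds is electronically unfavourable and that the products lie above the reactant, so the barrier should be high. It thought that an oxygen lone pair attacking C7 and the imine at C4 would soften this somewhat. The forecaster argued that C8-O3 is polar with a reasonable leaving group, so it should be strongly stretched at the saddle point. The forecaster judged C7-C4 to be a strong bond between two trigonal carbons, and it expected that bond to be stretched by a smaller amount. By bond order, the forecaster expected C8-O3 to be the more advanced of the two breaking bonds.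

The RGD1 data set gives the saddle point and the energies: electronic energies at B3LYP-D3/TZVP in the gas phase, each side as the set optimised it, each molecule on its own. Ours, on the set's geometries, are the bond orders (Wiberg, IAO basis) and the IAO charges, at B3LYP-D3(BJ)/def2-SVP. The set assigned the saddle point to this reaction with a trained classifier, and it reports no path followed from it at a DFT level.

How long are the three bonds in the ring? The optimised saddle point has C7-O3 at 1.85 Å and C7-C4 at 1.98 Å and C8-O3 at 2.05 Å at the transition state. For the carbon-carbon bond, the forecast of 1.75 Å for C7-C4 came out 0.23 Å too short. The forecast of 2.10 Å for C8-O3 came out 0.05 Å too long, which counts as a hit.

How far has each bond come? In bond order, C7-O3 has made 42% of its change in bond order, C7-C4 has made 57% of its change in bond order, and C8-O3 has made 64% of its change in bond order. Comparing the new bond to oxygen with the old one: at the transition state, C7-O3 is less advanced than C8-O3. As to the two breaking bonds, the blind forecast that C8-O3 would be further along than C7-C4 at the transition state has the numbers leaning in its favour: they put C8-O3 ahead, though not by enough on every measure for a firm call. Where does that place the transition state between the two sides? On average the three forming and breaking bonds stand at 54% of their change in bond order at the transition state, and the saddle point is central.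

Now, how high is the climb? The calculation finds a barrier above the reactant that comes to 90.5 kcal/mol. On that energy, the blind forecast of 75.0 kcal/mol for the barrier came out 15.5 kcal/mol too low. How do the two sides compare? The products stand at a reaction energy that comes to 22.6 kcal/mol. For the way back you are left with a 67.9 kcal/mol reverse barrier above the separate products.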